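Which bonds have to be made and broken in `C[C:1](C)=[C:8]=O.FC[C:5]#[CH:3]>>C[C:1]1(C)[C:8](=O)[CH:3]=[C:5]1CF`?

As drawn, from left to right, this step is a [2+2] cycloaddition of a ketene with an alkyne to a cyclobutenone.

Two bonds have to be made, C1-C5 and C8-C3, and no bond breaks outright. C1-C8 drops to a single bond, and C3-C5 drops from a triple to a double bond. On the left stand two molecules. The ketene `C[C:1](C)=[C:8]=O` has C1 at one end, and that carbon carries two methyl groups; its central carbon C8 also holds an oxygen by a double bond. The alkyne `FC[C:5]#[CH:3]` has two different ends: C3 carries a hydrogen, and C5 carries a fluoromethyl group. On the right stands one molecule, the cyclobutenone `C[C:1]1(C)[C:8](=O)[CH:3]=[C:5]1CF`, whose ring is made of four carbon atoms. The two methyl groups and the fluoromethyl group sit on neighbouring ring carbons there, C1 and C5, and the hydrogen sits on C3, next to the carbonyl carbon C8.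

A single level serves throughout, B3LYP-D3(BJ)/def2-SVP in the gas phase, for geometries and harmonic frequencies too; in this class two molecules become one; both reaction energies are taken between the separate, relaxed molecules of the two sides, the reactant side's energy being taken off the product side's. The correction of this step is +3.9 kcal/mol: its reaction energy is -48.7 kcal/mol in electronic energy and -44.8 kcal/mol with zero-point energy. Every vibration keeps some energy even at absolute zero, its zero-point energy; one molecule made from two has more vibrations than the two had together. Whatever the class, over 22,029 computed steps in which two molecules become one, the largest with 28 non-hydrogen atoms, +4.5 kcal/mol is the median correction, and from +3.4 kcal/mol to +5.6 kcal/mol lie four in five; for a similar step of a class not counted here: add 4.5 kcal/mol to its electronic reaction energy; margin 1.1 kcal/mol. That margin comes from the classes counted, most of them cycloadditions, and holds less often outside them. Set apart as this class, 76 counted steps show a median correction of +4.0 kcal/mol, with +3.5 kcal/mol to +5.2 kcal/mol for four in five; this step lies inside that range. The class's rule gives a further step's reaction energy with zero-point energy as its electronic reaction energy plus 4.0 kcal/mol, give or take 1.2 kcal/mol (how far that range reaches from its median); it is the correction's spread that the margin measures: how accurate the reaction energy is at this level is another matter. For this step the count of molecules alone leads to -44.2 kcal/mol, the calculation to -44.8 kcal/mol: a gap of 0.6 kcal/mol, inside the count's margin of 1.1 kcal/mol. By the class's rule the estimate is -48.7 kcal/mol plus 4.0 kcal/mol, or -44.7 kcal/mol: a gap of 0.1 kcal/mol to the computed -44.8 kcal/mol, inside that rule's margin of 1.2 kcal/mol; here the class's rule comes nearer.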